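A sceptic starts with the drawing and takes nothing else on trust: `O=[C:6]=[C:2](Cl)Cl.CC(C)([N+](=O)[O-])[C:9]#[CH:8]>>CC(C)([N+](=O)[O-])[C:9]1=[CH:8][C:6](=O)[C:2]1(Cl)Cl`. Partner A is `O=[C:6]=[C:2](Cl)Cl`, which bears C2 and C6, and partner B is `[CH:8]#[C:9]C(C)(C)[N+](=O)[O-]`, which bears C8 and C9. C2 carries two chlorine atoms, and C6 carries a doubly bonded oxygen. On the other molecule, C8 carries one hydrogen, while C9 is joined to a carbon that bears two methyl groups and a nitro group. The step drawn here, read from left to right, is a [2+2] cycloaddition of a ketene with an alkyne to a cyclobutenone.

The drawing fixes the bookkeeping. Two bonds form, C2-C9 and C6-C8. C2-C6 drops to a single bond, and C8-C9 is triple on the left and double on the right. The product holds a four-membered ring. What the drawing leaves open is the path to that ring. Do the two new bonds grow evenly? Which of them has come further at the saddle point? Which molecule gives up electrons? What does it cost to bend each one into shape?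

Before any of this can be answered, the saddle point itself needs checking. The optimised structure has a single imaginary frequency of 275i cm-1. Which forming bond carries that motion? C6-C8 makes up 97% of the stretching of the two forming bonds in the imaginary mode, and C2-C9 makes up 3% of the stretching of the two forming bonds in the imaginary mode. Distances come next: the saddle point has 2.91 Å for C2-C9 and 1.77 Å for C6-C8 at the transition state. For scale, the finished ring has C2-C9 at 1.52 Å at the product end of the path and C6-C8 at 1.49 Å.

Lengths alone leave the question of progress open, and bond orders address it. Throughout, the bond orders are of Wiberg's kind, in the IAO basis and the charges are IAO charges. The calculation finds C2-C9 with a bond order of 0.10 at the transition state and C6-C8 with a bond order of 0.52. Measured as progress, C2-C9 has made 10% of its change in bond order, and C6-C8 has made 50% of its change in bond order. C6-C8 is further along than C2-C9 at the transition state. Where does that place the saddle point along the path? On average the two forming bonds stand at 30% of their change in bond order at the transition state, and this is an early transition state.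

Now the electrons. Partner B has given up 0.27 e of charge at the transition state. Where can that be seen on a single atom? C9 holds -0.03 e on C9 at the reactant end of the path, and then 0.10 e on C9 at the transition state.

Energy is the next matter, and its convention has to be stated plainly: unless something else is named, barriers are counted from the complex of the two partners and given in electronic energy, in the gas phase, at B3LYP-D3(BJ)/def2-SVP. How do the frontier orbitals stand? The gap from the HOMO of partner B to the LUMO of partner A, 5.3 eV, is larger than the gap from the HOMO of partner A to the LUMO of partner B, 4.6 eV. What does the bending cost? The electronic distortion energy of partner A at B3LYP-D3(BJ)/def2-SVP in the gas phase, 23.7 kcal/mol, is larger than that of partner B, 6.0 kcal/mol. What do the bent partners get back from each other? The calculation has an electronic interaction energy of -19.5 kcal/mol between the two distorted partners at the transition state at B3LYP-D3(BJ)/def2-SVP in the gas phase.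

How high, then, is the step? The climb comes out as a barrier of 17.3 kcal/mol at B3LYP-D3(BJ)/def2-SVP in the gas phase, in electronic energy, above the complex of the two partners. And where does the path end? It closes with a -52.4 kcal/mol reaction energy at B3LYP-D3(BJ)/def2-SVP in the gas phase, in electronic energy, between the minima at the two ends of the path.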